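A: Start with the drawing: `C[S@@:7](=[O:4])[CH2:6][CH2:3]c1c(F)c(F)c(F)c(F)c1F>>C[S:7][OH:4].Fc1c(F)c(F)c([CH:3]=[CH2:6])c(F)c1F`. S7 carries a methyl group and O4, and its third neighbour is the methylene carbon C6. Next to C6 stands C3, which holds H3 and a benzene ring bearing five fluorine atoms.

B: And on the right-hand side?

A: S7 keeps its methyl group and O4, and O4 now holds the former H3. C3 and C6 form the vinyl group on the same ring.

B: Then which bonds change?

A: H3-O4 forms, and H3-C3 and C6-S7 break. C3-C6 rises to a double bond, and S7-O4 drops to a single bond.

A: The step drawn here, read from left to right, is a sulfoxide syn elimination.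

B: Where does the saddle point come from, and which levels do we have for it?

A: The saddle point and the minima on both sides were optimised at B3LYP-D3(BJ)/def2-SVP. Every other level is a single point on those geometries.

B: How high is the barrier at the geometry's own level, and what does the step cost from one side to the other?

A: The setting, unless another is named: electronic energy, B3LYP-D3(BJ)/def2-SVP, the gas phase, with a barrier measured from the reactant at its lowest located minimum. The climb comes out as a barrier of 21.5 kcal/mol at B3LYP-D3(BJ)/def2-SVP in the gas phase, in electronic energy, above the reactant at its lowest located minimum. For the two sides, the calculation finds an 11.3 kcal/mol reaction energy at B3LYP-D3(BJ)/def2-SVP in the gas phase, in electronic energy, between the separate, relaxed molecules of the two sides.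

B: Keep the basis set and take the dispersion term away. What does B3LYP/def2-SVP give?

A: This single point has a barrier of 19.6 kcal/mol at B3LYP/def2-SVP//B3LYP-D3(BJ)/def2-SVP in the gas phase, in electronic energy, above the reactant at its lowest located minimum. The step then carries a 3.0 kcal/mol reaction energy at B3LYP/def2-SVP//B3LYP-D3(BJ)/def2-SVP in the gas phase, in electronic energy, between the separate, relaxed molecules of the two sides. From B3LYP-D3(BJ)/def2-SVP to B3LYP/def2-SVP//B3LYP-D3(BJ)/def2-SVP the barrier, counted from the reactant at its lowest located minimum, falls by 1.9 kcal/mol; both barriers are in electronic energy in the gas phase.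

B: Now ωB97M-V/def2-TZVP, a different functional with a different basis set. What stands there?

A: Here the climb comes out as a barrier of 32.9 kcal/mol at ωB97M-V/def2-TZVP//B3LYP-D3(BJ)/def2-SVP in the gas phase, in electronic energy, above the reactant at its lowest located minimum. For the two sides there is an 18.7 kcal/mol reaction energy at ωB97M-V/def2-TZVP//B3LYP-D3(BJ)/def2-SVP in the gas phase, in electronic energy, between the separate, relaxed molecules of the two sides. From B3LYP-D3(BJ)/def2-SVP to ωB97M-V/def2-TZVP//B3LYP-D3(BJ)/def2-SVP the barrier, counted from the reactant at its lowest located minimum, rises by 11.4 kcal/mol; both barriers are in electronic energy in the gas phase.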